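In `CC[S@:6](=O)c1cccc(C#N)c1.C[C:2](=[O:9])[O:7][OH:8]>>CC[S@:6](=O)(c1cccc(C#N)c1)=[O:8].C[C:2]([OH:9])=[O:7]`, the sulfur S6 carries an ethyl group, an oxygen and an aryl ring with a cyano group meta to the sulfur. Across from it sits a small molecule with a methyl group on the carbonyl carbon C2, whose double-bonded oxygen is O9. C2 also holds O7, O7 is tied to O8 by a peroxide link, and O8 carries H8. The step drawn here, read from left to right, is an oxidation of a sulfoxide to a sulfone by a peracid. Partner A is `CC[S@:6](=O)c1cccc(C#N)c1`, which bears S6, and partner B is `C[C:2](=[O:9])[O:7][OH:8]`, which bears H8, C2, O7, O8 and O9.

Reading the two sides against each other, two bonds have to form, S6-O8 and H8-O9, and two have to break, O8-H8 and O8-O7. So O8 moves over to the sulfur and H8 moves over to O9. On the acyl side, C2-O9 drops to a single bond and O7-C2 rises to a double bond. S6 keeps its ethyl group, its aryl ring and the oxygen it started with. The ring and its cyano group take part in none of these bond changes.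

From the structures one would expect the lone pair on S6 to be a poor nucleophile, pulled toward the sulfur-oxygen bond already there. The cyano group should weaken it further. The acetyl group should make O8 a good electrophile. The forecaster judged that the barrier would be clearly above that of a simple sulfide oxidation. The forecaster pictured S6-O8 forming but still long at the transition state. H8 should stay mostly attached to O8 and should sit at a distance from O9. The forecaster reasoned that the proton would commit only once O8 had begun to take on alkoxide character (a mistake, since what draws the proton is the carboxylate character that builds on O7 and O9), and it concluded that S6-O8 would have come further than H8-O9.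

Now the saddle point itself. The path runs in one stage. The path sets out with O8-O7 measuring 1.43 Å at the reactant end of the path and O8-H8 measuring 0.99 Å. The saddle point shows lengths of 2.10 Å for S6-O8 and 1.65 Å for H8-O9 and 1.01 Å for O8-H8 and 1.80 Å for O8-O7 at the transition state. The forecast of 2.00 Å for S6-O8 was 0.10 Å too short, which counts as a hit. On the new bond to hydrogen, the forecast of 1.55 Å for H8-O9 was 0.10 Å too short, which counts as a hit. Seen from H8, O8-H8 at the transition state, 1.01 Å, is shorter than H8-O9, 1.65 Å.

By bond order is meant the Wiberg bond order in the IAO basis, by charge the IAO charge, at B3LYP-D3(BJ)/def2-SVP. With that settled, how far has each bond come? O8-O7 has covered 47% of the way to its product bond order at the transition state, and S6-O8 has covered 32% of the way to its product bond order. For the two bonds to H8, H8-O9 has covered 11% of the way to its product bond order, and O8-H8 has covered 9% of the way to its product bond order. The blind forecast that S6-O8 would be further along than H8-O9 at the transition state has the numbers leaning its way: they put S6-O8 ahead, though not by enough on every measure for a firm call. Along the path O8-O7 changes before S6-O8, and along the path H8-O9 and O8-H8 change together. Around C2 the calculation has an O7-C2 bond order of 1.28 at the transition state and a C2-O9 bond order of 1.62. The four forming and breaking bonds have made 25% of their change in bond order on average, and the saddle point is early. Which partner gives electrons on the way up? Partner A has given up 0.40 e of charge at the transition state, and partner B has taken up 0.40 e of charge at the transition state.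

That leaves the height of the climb. Unless something else is named, an energy here is an electronic energy at M06-2X/def2-TZVP on geometries from B3LYP-D3(BJ)/def2-SVP in the gas phase, and a barrier is counted from the separated molecules. The calculation gives a barrier in electronic energy above the separated molecules at M06-2X/def2-TZVP//B3LYP-D3(BJ)/def2-SVP in the gas phase that comes to 22.4 kcal/mol. The blind forecast of 21.0 kcal/mol for the barrier in electronic energy above the separated molecules at M06-2X/def2-TZVP//B3LYP-D3(BJ)/def2-SVP in the gas phase was 1.4 kcal/mol too low, which counts as a hit. What does it cost to bend each partner into shape? The electronic distortion energy of partner A at B3LYP-D3(BJ)/def2-SVP in the gas phase, 3.5 kcal/mol, is smaller than that of partner B, 23.1 kcal/mol. Set against that bending stands an electronic interaction energy of -19.7 kcal/mol between the two distorted partners at the transition state at B3LYP-D3(BJ)/def2-SVP in the gas phase. Where does the step end? It ends with a -68.5 kcal/mol reaction energy in electronic energy between the separate, relaxed molecules of the two sides at M06-2X/def2-TZVP//B3LYP-D3(BJ)/def2-SVP in the gas phase. With the geometries unchanged, a better level, ωB97M-V/def2-TZVP, gives this step a barrier of 19.0 kcal/mol.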